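What does this step do to its atoms, what barrier does each of the two calculations give it, and what allowance do I carry to a next step of its kind?

Let us begin with the drawing, `COC(=O)[c:4]1c(=O)o[cH:8][cH:1][cH:3]1.c1coc([CH:5]=[CH2:2])c1>>COC(=O)[C@:4]12C(=O)O[C@H:8]([CH:1]=[CH:3]1)[CH2:2][C@@H:5]2c1ccco1`, and with what sits at the reacting atoms. In the six-membered ring of the left-hand molecule, C4 carries the methyl ester group and is bonded to the lactone carbonyl carbon of the ring, while C8 bears one hydrogen and is bonded to the ring oxygen. C3 and C1 link C4 to C8 along the other arc of the ring, each with one hydrogen. In the partner, C5 bears one hydrogen and the furan ring, joined through the furan carbon next to its oxygen, and C2 is a methylene end.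

As drawn, from left to right, this step is a Diels-Alder reaction of a 2-pyrone with an alkene.

Two bonds form: C4-C5 and C8-C2. In the pyrone, C4-C3 drops to a single bond, C1-C8 drops to a single bond, and C3-C1 rises to a double bond. In the alkene, C5-C2 drops to a single bond. The new ring of the product is the six-membered carbon ring through C4, C5, C2, C8, C1 and C3. C4 now bears four carbons: the ester carbon, the lactone carbonyl carbon, C3 and C5. C8 bears its hydrogen, the ring oxygen, C1 and C2. C5 bears the furan ring, its hydrogen, C4 and C2, and C2 is a methylene between C5 and C8.

The geometries come from B3LYP-D3(BJ)/def2-SVP; the barriers, electronic energies in the gas phase, count from the separated molecules. 21.8 kcal/mol at B3LYP/def2-SVP, 8.7 kcal/mol at B3LYP-D3(BJ)/def2-SVP: this step's barrier moves by -13.1 kcal/mol between the two. The 180 steps of its class computed alike show -12.4 kcal/mol in the median for that change, eight of ten between -13.5 kcal/mol and -11.0 kcal/mol: this step lies inside that span. With the median of the class added, the barrier at B3LYP/def2-SVP met the one at B3LYP-D3(BJ)/def2-SVP within 1.4 kcal/mol in eight of ten or more of the counted steps; the same sum and allowance serve for a next step computed alike. Taken as it is, this step's barrier at B3LYP/def2-SVP misses the one at B3LYP-D3(BJ)/def2-SVP by 13.1 kcal/mol; adding the median gives 9.4 kcal/mol and leaves 0.7 kcal/mol: within the allowance. This step is not among the 180 steps counted.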